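`C[C:6]#[N:3].O=C(O)[C-:9]=[NH2+:2]`

Two bonds have to be made and one broken: C9-C6 forms, N3-H2 forms, and N2-H2 breaks. The partners are `C[C:6]#[N:3]`, a nitrile whose carbon C6 bears a methyl group, and `O=C(O)[C-:9]=[NH2+:2]`, in which C9 is drawn with a negative formal charge, carries the carboxylic acid group and is joined to the positively charged N2, the atom that holds H2. In the product `[H]/[N:2]=[C:9](C(=O)O)/[C:6](C)=[N:3]\[H]` C9 is bonded to C6, and the former H2 sits on N3. The triple bond C6-N3 drops to a double bond as drawn. All of this is written as one step. At the saddle point the reacting atoms N2, H2, N3, C6 and C9 form a ring of five atoms.

The saddle point and the minima on both sides of it were optimised at B3LYP-D3(BJ)/def2-SVP in the gas phase; every other level enters as a single point on those geometries. How high is the barrier, and how much does the number move when the level is changed? A convention comes before the energies: unless something else is named, an energy here is an electronic energy at B3LYP-D3(BJ)/def2-SVP in the gas phase, and a barrier is counted from the separated molecules.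

The shifts are taken as steps away from the level of the geometries. According to the single points, going from B3LYP-D3(BJ)/def2-SVP to B3LYP/def2-SVP//B3LYP-D3(BJ)/def2-SVP, in electronic energy in the gas phase, raises the barrier, counted from the separated molecules, by 4.3 kcal/mol. For the remaining level, going from B3LYP-D3(BJ)/def2-SVP to ωB97M-V/def2-TZVP//B3LYP-D3(BJ)/def2-SVP, in electronic energy in the gas phase, raises the barrier, counted from the separated molecules, by 7.9 kcal/mol.

Now the barriers themselves, in the same order of levels. At the level of the geometries the approach of the two molecules meets a barrier of 0.6 kcal/mol in electronic energy above the separated molecules at B3LYP-D3(BJ)/def2-SVP in the gas phase. The next level yields a barrier of 4.9 kcal/mol in electronic energy above the separated molecules at B3LYP/def2-SVP//B3LYP-D3(BJ)/def2-SVP in the gas phase. The third level assigns the same step a barrier of 8.6 kcal/mol in electronic energy above the separated molecules at ωB97M-V/def2-TZVP//B3LYP-D3(BJ)/def2-SVP in the gas phase.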